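`N[CH2:1][CH2:7][CH:9](N)[N:5]=O`

What has to be made and what has to be broken? Both paths start from `NC([N:5]=[O:4])[CH2:7][CH2:1][NH2:3]`, and both break C7-C1. On path 1 the bond C7-N5 forms and closes a three-membered ring, O4-H3 forms, and N3-H3 breaks. The whole change reads `NC([N:5]=[O:4])[CH2:7][CH2:1][NH2:3]>>NC1[N:5]([OH:4])[CH2:7]1.[NH:3]=[CH2:1]`, and the products are `NC1[CH2:7][N:5]1[OH:4]` and `[CH2:1]=[NH:3]`. On path 2 the nitroso nitrogen changes its carbon: C1-N5 forms and C9-N5 breaks. That change reads `N[CH2:1][CH2:7][CH:9](N)[N:5]=O>>N[CH:9]=[CH2:7].N[CH2:1][N:5]=O`, and it leaves `C=CN` and `NCN=O`.

The fork is thus a matter of where N5 attaches. On path 1 it takes C7 and keeps its old carbon neighbour; on path 2 it takes C1 and gives that neighbour up. On path 1 the reacting atoms form a ring of six atoms at the transition state, on path 2 a ring of four atoms. Several things are open. How far apart are the reacting atoms at each saddle point? Which bonds have changed most there? How high is each barrier from the common starting minimum?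

Take path 1. What has to be known is the geometry of the ring of reacting atoms. The optimised saddle point has lengths of 1.89 Å for C7-N5 and 1.35 Å for O4-H3 and 2.47 Å for C7-C1 and 1.15 Å for N3-H3 at the transition state of path 1. Distances alone do not tell how far a bond has come, and a scale is needed: bond orders are Wiberg bond orders in the IAO basis, at B3LYP-D3(BJ)/def2-SVP. On that scale C7-C1 has made 74% of its change in bond order at the transition state of path 1, and C7-N5 has made 58% of its change in bond order. What of the hydrogen on its way from N3 to O4? Here O4-H3 has made 40% of its change in bond order, and N3-H3 has made 39% of its change in bond order. Does the transfer of H3 keep pace with the skeleton? In the calculation, at the transition state of path 1, C7-C1 is further along than O4-H3, and at the transition state of path 1, C7-N5 is further along than N3-H3. As for the two halves of the transfer, at the transition state of path 1, O4-H3 and N3-H3 are about equally far along.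

Now path 2, with the same questions. Its saddle point shows lengths of 2.03 Å for C1-N5 and 2.37 Å for C7-C1 and 1.69 Å for C9-N5 at the transition state of path 2. For the bond that both paths break, C7-C1 has made 70% of its change in bond order. For the two bonds at N5, C1-N5 has made 45% of its change in bond order, and C9-N5 has made 30% of its change in bond order. Which of these three has come furthest? The bond orders say that C7-C1 is further along than C1-N5 at the transition state of path 2, and that C1-N5 is further along than C9-N5 at the transition state of path 2.

Where does each saddle point lie between its two ends? By the computed bond orders, the transition state is central in both paths.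

Only now do the energies come in, and a convention has to be fixed for them: unless something else is named, an energy here is an electronic energy at ωB97M-V/def2-TZVP on geometries from B3LYP-D3(BJ)/def2-SVP in the gas phase, and a barrier is counted from the minimum at the reactant end of the path. What do the products have to say? For the two product sides, the reaction energy in electronic energy between the minima at the two ends of the path at ωB97M-V/def2-TZVP//B3LYP-D3(BJ)/def2-SVP in the gas phase on path 1, 23.2 kcal/mol, is higher than that on path 2, 18.5 kcal/mol.

How high are the barriers at the level of the geometries themselves? Path 1 has a barrier of 57.2 kcal/mol in electronic energy above the minimum at the reactant end of the path at B3LYP-D3(BJ)/def2-SVP in the gas phase on path 1. Path 2 has a barrier of 62.6 kcal/mol in electronic energy above the minimum at the reactant end of the path at B3LYP-D3(BJ)/def2-SVP in the gas phase on path 2.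

And at the level of the convention, from the common zero? The calculation finds that going from path 1 to path 2 raises the barrier in electronic energy above the minimum at the reactant end of the path at ωB97M-V/def2-TZVP//B3LYP-D3(BJ)/def2-SVP in the gas phase by 7.0 kcal/mol, from 64.2 kcal/mol to 71.2 kcal/mol. On these barriers, path 1 is favoured over path 2, of the paths computed.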